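`N[CH-:1]/[NH+:2]=[CH:8]/[CH2:4][CH3:7]`

Two bonds carry the change in this step: C1-C7 forms and C7-C4 breaks. In the reactant `N[CH-:1]/[NH+:2]=[CH:8]/[CH2:4][CH3:7]` the methyl carbon C7 is attached to the methylene carbon C4, which in turn is attached to C8, the carbon doubly bonded to the positively charged N2. On the other side of N2 stands C1, drawn with a negative formal charge and bearing an amino group. In the product `N[CH:1]([NH:2][CH:8]=[CH2:4])[CH3:7]` the methyl group is found on C1, both formal charges are gone, N2 is a neutral amine nitrogen, N2-C8 drops to a single bond, and C8-C4 rises to a double bond. The methyl group thus passes from one end of the chain C4, C8, N2, C1 to the other, within one molecule and in one step.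

The saddle point of this methyl shift and the minima on both sides of it were optimised at B3LYP-D3(BJ)/def2-SVP in the gas phase; every other level discussed below enters as a single point on those structures. What remains open is how high the barrier to such a shift is, and how the value depends on the level that is asked. Does the dispersion term matter for a step inside so small a molecule? What does a change of level do to the number?

On conventions, what follows is electronic energy at B3LYP-D3(BJ)/def2-SVP in the gas phase wherever nothing else is named, with each barrier counted from the minimum at the reactant end of the path. The dispersion term is taken up before anything else: at B3LYP-D3(BJ)/def2-SVP, in electronic energy, the D3(BJ) dispersion term lowers the barrier, counted from the minimum at the reactant end of the path, by 2.5 kcal/mol. Next in the sequence of levels, going from B3LYP-D3(BJ)/def2-SVP to M06-2X/def2-TZVP//B3LYP-D3(BJ)/def2-SVP, in electronic energy in the gas phase, moves the barrier, counted from the minimum at the reactant end of the path, by 0.7 kcal/mol, which counts as about the same. For the remaining level, going from B3LYP-D3(BJ)/def2-SVP to ωB97M-V/def2-TZVP//B3LYP-D3(BJ)/def2-SVP, in electronic energy in the gas phase, moves the barrier, counted from the minimum at the reactant end of the path, by 0.9 kcal/mol, which counts as about the same.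

With the shifts stated, the barriers themselves can be set side by side for this one saddle point: the barrier in electronic energy above the minimum at the reactant end of the path in the gas phase, always with the saddle point and the minima on both sides as optimised at B3LYP-D3(BJ)/def2-SVP, comes to 53.7 kcal/mol at B3LYP-D3(BJ)/def2-SVP, 56.2 kcal/mol at B3LYP/def2-SVP, 54.5 kcal/mol at M06-2X/def2-TZVP and 52.8 kcal/mol at ωB97M-V/def2-TZVP.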